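On sight of `CCO[C:5]1=[CH:7][C@@H:1]2O[C@H:8]1[CH:2]=[CH:4]2>>CCO[c:5]1[cH:7][cH:1]o[cH:8]1.[CH:4]#[CH:2]` the forecaster pictured one molecule coming apart into two.

The step drawn here, read from left to right, is a retro-Diels-Alder loss of an alkyne from a 7-oxanorbornadiene to a furan.

What do the drawn structures hold? The reactant `CCO[C:5]1=[CH:7][C@H:1]2[CH:4]=[CH:2][C@@H:8]1O2` has a six-membered carbon ring, running through C1, C7, C5, C8, C2 and C4. One oxygen spans this ring and links C1 to C8. C5 carries the ethoxy group and is doubly bonded to C7, while C2 and C4 are doubly bonded to each other. C1 is bonded to C7, C4 and the oxygen, and C8 is bonded to C5, C2 and the oxygen. Each of these two carbons also bears one hydrogen.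

Which bonds have to go? Two bonds break, C1-C4 and C8-C2, and they cut the pair C2 and C4 out of the ring. That pair leaves as the alkyne `C#C`, with a triple bond between its carbons. The five atoms left behind, C1, C7, C5, C8 and the oxygen, make up the five-membered ring of the furan `CCO[c:5]1[cH:7][cH:1]o[cH:8]1`. The ethoxy group stays on C5, and the oxygen keeps its bonds to C1 and C8. In that ring C1-C7 and C5-C8 gain double-bond character. Nothing on the drawn page joins two atoms that were apart in the reactant, so the rest of the change lies among atoms already bonded.

How should the step run? The forecaster reasoned that both bonds would stretch in one passage over a single saddle point. It reasoned that both would lie well past a single-bond length there and that the new ring would still be unfinished. The forecaster concluded that the transition state would be central.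

Should the two breaking bonds look alike at that point? The ethoxy group on C5 should feed its lone pair into the developing double bond between C5 and C8. The forecaster reasoned that C8-C2 should therefore be slightly further along in breaking than C1-C4, and so longer. The forecaster reasoned that the difference should stay small with a symmetric fragment leaving and the donor's effect relayed through one carbon.

What climb should that take? The forecaster argued that forming the furan ring would bring the barrier down somewhat. It reasoned that the donor should ease a polarized transition state slightly further. The forecaster concluded on one figure for the climb and one length for each breaking bond.

How high is the climb in the calculation? Energies are given in electronic energy at ωB97M-V/def2-TZVP//B3LYP-D3(BJ)/def2-SVP in the gas phase, unless something else is named, and a barrier is counted from the reactant at its lowest located minimum. The two sides of the step are set apart by a 20.1 kcal/mol reaction energy in electronic energy between the separate, relaxed molecules of the two sides at ωB97M-V/def2-TZVP//B3LYP-D3(BJ)/def2-SVP in the gas phase. Over the reactant stands a barrier in electronic energy above the reactant at its lowest located minimum at ωB97M-V/def2-TZVP//B3LYP-D3(BJ)/def2-SVP in the gas phase that comes to 45.0 kcal/mol. The blind forecast of 32.0 kcal/mol for the barrier in electronic energy above the reactant at its lowest located minimum at ωB97M-V/def2-TZVP//B3LYP-D3(BJ)/def2-SVP in the gas phase lies 13.0 kcal/mol under the calculated value.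

How long are the breaking bonds at the saddle point? The path sets out from a C1-C4 distance of 1.55 Å at the reactant end of the path and a C8-C2 distance of 1.55 Å. The optimised saddle point has a C1-C4 distance of 2.21 Å at the transition state. The forecast of 2.15 Å for C1-C4 is 0.06 Å shorter than the calculated value and counts as a hit. Across the ring the same structure shows a C8-C2 distance of 2.15 Å. The forecast of 2.26 Å for C8-C2 is 0.11 Å longer than the calculated value and counts as a hit. C8-C2 at the transition state, 2.15 Å, is shorter than C1-C4, 2.21 Å. The forecast that C8-C2 would be the longer of the two does not hold.

How far have the bonds come in electronic terms? By bond order is meant the Wiberg bond order in the IAO basis, by charge the IAO charge, at B3LYP-D3(BJ)/def2-SVP. The computed saddle point carries a bond order of 0.37 for C1-C4 at the transition state and a bond order of 0.39 for C8-C2. Inside the ring that stays, the structure has a bond order of 1.32 for C1-C7, a bond order of 1.25 for C5-C8 and a bond order of 1.45 for C7-C5. The departing pair of carbons stands at a bond order of 2.51 for C2-C4.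

Where on the path does the saddle point lie? C1-C4 has covered 62% of the way to its product bond order, and C8-C2 has covered 60% of the way to its product bond order. C1-C4 and C8-C2 are about equally far along at the transition state, with a synchronicity of 0.98 at the transition state. The path has a single stage. On average the two breaking bonds stand at 61% of their change in bond order at the transition state. The blind forecast that the transition state would be central does not hold: the saddle point is late.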